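`C=[C:6]=[N:7][C:9](O)=[C:4](C)C`

The forecaster reasoned that the chain from C6 through N7 and C9 to C4 would close as a four-electron ring closure between its two ends. The structures show what that means. In the reactant `C=[C:6]=[N:7][C:9](O)=[C:4](C)C`, C6 is the middle carbon of a cumulated unit and is tied to N7. N7 carries C9, which bears the hydroxyl group. C9 is doubly bonded to C4, the carbon with the two methyl groups. In `C=[C:6]1[N:7]=[C:9](O)[C:4]1(C)C` the new bond C4-C6 closes a ring of four atoms, C4 has four carbon neighbours, and the methylene group stays outside the ring.

On the barrier, the forecaster thought that two influences would oppose each other. It reasoned that C6 should be the electrophilic site of the cumulated unit, and that the hydroxyl oxygen on C9 should push electron density toward C4. The forecaster expected this polar assistance to keep the cost below that of a plain hydrocarbon closure. It also expected the small ring and the fully substituted C4 to keep the closure from being an easy thermal process. On the transition state, the forecaster assumed that the product would lie above the reactant in energy. It inferred that the transition state should therefore be late, with the cumulated unit already bent. It expected the two ends to be close at that point, on the short side for a closure of this type.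

The calculated path can be set beside this reasoning. For the course of the reaction, the path runs in one stage, and the saddle point carries a single imaginary frequency of 499i cm-1. The geometry there has C4-C6 at 2.15 Å at the transition state, and the finished ring has C4-C6 at 1.54 Å at the product end of the path. For the electronic description, by bond order is meant the Wiberg bond order in the IAO basis, by charge the IAO charge, at B3LYP-D3(BJ)/def2-SVP. The calculation gives a bond order of 0.43 for C4-C6 at the transition state, and C4-C6 stands at 41% of its change in bond order. Around the ring it gives a bond order of 1.29 for C9-C4, a bond order of 1.31 for C9-N7 and a bond order of 1.49 for N7-C6. The charges on the two ends are -0.08 e on C4 at the reactant end of the path and 0.22 e on C6. At the saddle point the calculation finds -0.08 e on C4 at the transition state and 0.20 e on C6.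

What remains is the energy, and here energies are given in electronic energy at M06-2X/def2-TZVP//B3LYP-D3(BJ)/def2-SVP in the gas phase, unless something else is named, and a barrier is counted from the minimum at the reactant end of the path. The calculation gives a 33.3 kcal/mol barrier in electronic energy above the minimum at the reactant end of the path at M06-2X/def2-TZVP//B3LYP-D3(BJ)/def2-SVP in the gas phase. For the whole step it gives a reaction energy of -9.3 kcal/mol in electronic energy between the minima at the two ends of the path at M06-2X/def2-TZVP//B3LYP-D3(BJ)/def2-SVP in the gas phase. The forecaster's assumption that the product would lie above the reactant does not hold at this level.

The verdicts can now be taken item by item. On the height of the climb, the blind forecast of 34.0 kcal/mol for the barrier in electronic energy above the minimum at the reactant end of the path at M06-2X/def2-TZVP//B3LYP-D3(BJ)/def2-SVP in the gas phase came out 0.7 kcal/mol too high, which counts as a hit. On the separation of the two ends, the blind forecast of 2.05 Å for C4-C6 at the transition state came out 0.10 Å too short, which counts as a hit. On the place of the saddle point along the path, the blind forecast that the transition state would be late does not hold: the transition state is central.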